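A methyl group and a fluorine atom are the substituents that stand at the reacting carbons of this reaction: `C[CH:9]=[C:2]=O.O=[C:8]=[CH:7]F>>C[C@H:9]1[C:2](=O)[C@H:7](F)[C:8]1=O`. On the left, `C[CH:9]=[C:2]=O` carries the methyl group on C9, which also bears one hydrogen and is doubly bonded to C2; C2 is in turn doubly bonded to an oxygen atom and bears no further group. Its partner in the reaction, `O=[C:8]=[CH:7]F`, has the fluorine atom on C7, which also bears one hydrogen and is doubly bonded to C8; C8 is in turn doubly bonded to an oxygen atom and bears no further group. On the right, `C[C@H:9]1[C:2](=O)[C@H:7](F)[C:8]1=O` is a four-membered carbon ring that runs C9, C2, C7, C8 and back to C9, with a carbonyl group at C2 and another at C8. The step drawn here, read from left to right, is a [2+2] cycloaddition of two ketenes to a cyclobutane-1,3-dione.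

The ring is built from the two carbon-carbon double bonds of the two ketenes. C9-C8 forms between the methyl-bearing carbon of one molecule and the oxygen-bearing carbon of the other. C2-C7 forms between the oxygen-bearing carbon of the first molecule and the fluorine-bearing carbon of the second. Each new bond therefore joins a carbon with a substituent to a carbonyl carbon. C9-C2 drops to a single bond, and C7-C8 drops to a single bond, so both stay in the ring as ring bonds. The carbon-oxygen bonds are drawn double on both sides of the arrow. In the drawn product, C9 holds its methyl group and one hydrogen and is bonded to both C2 and C8. C7 holds its fluorine atom and one hydrogen and is bonded to the same two carbons. The two carbonyl carbons stand across the ring from each other, as do C9 and C7, so each carbonyl carbon lies between the methyl-bearing carbon and the fluorine-bearing carbon. The product is drawn with a defined configuration at both C9 and C7.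

How far a bond has come means the share that it has made of its change in Wiberg bond order between the path's two ends; energies are electronic, at B3LYP-D3(BJ)/def2-SVP, in the gas phase, counted from the complex of the two partners. The barrier comes to 9.5 kcal/mol, the reaction energy to -30.9 kcal/mol. The saddle point has C9-C8 at 1.82 Å (bond order 0.54) and C2-C7 at 2.76 Å (bond order 0.09). 33%: so far, on the mean, the two forming bonds have come at the saddle point; over 68 steps of the class, computed alike, the median is 39%, and the middle eight tenths run from 29% to 47%: this step lies inside that span. These steps split at their median reaction energy, -27.8 kcal/mol: the more downhill half has its saddle points at a median of 33%, the other half at 43%: in this class the bonds have come less far at the saddle points of the more downhill steps; this step is of the more downhill half. Its class beside two others computed alike, in the order of their median reaction energies; each gives that median and the median of how far the bonds have come at the saddle points: 65 steps of the kind a loss of carbon dioxide from a dioxazolone to an isocyanate (the Lossen type): -46.0 kcal/mol, 45%; this step's own class, 68 steps: -27.8 kcal/mol, 39%; 32 steps of the kind a [2+2] cycloreversion of a cyclobutanone to a ketene and an alkene: +22.7 kcal/mol, 52%. In 99 of every 100 steps of this step's class the bond that stands in C9-C8's place is further along at the saddle point than the one in C2-C7's, in 1 the other way round; in 0 the two are level or no call can be made; in this step C9-C8 is the further along.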